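Start with what hangs on the reacting atoms. One partner is `c1ccc([N+:1](=[CH2:7])[O-:5])cc1`. N1 carries the phenyl ring and the formal positive charge. O5 sits on N1 with the formal negative charge, and C7 is a methylene end, doubly bonded to N1 and carrying two hydrogens. The other partner is `O=C(C(F)(F)F)[CH:8]=[CH2:3]`. C3 is the bare methylene end of the alkene. Its neighbour C8 holds one hydrogen and the trifluoroacetyl group, so a carbonyl carbon stands right next to a reacting atom, and the trifluoromethyl group sits on that carbonyl carbon.

The change as drawn is `c1ccc([N+:1](=[CH2:7])[O-:5])cc1.O=C(C(F)(F)F)[CH:8]=[CH2:3]>>O=C(C(F)(F)F)[C@H:8]1[O:5][N:1](c2ccccc2)[CH2:7][CH2:3]1`. The step drawn here, read from left to right, is a 1,3-dipolar cycloaddition of a nitrone to an alkene.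

Two bonds form: C7-C3 joins the two methylene ends, and O5-C8 joins the oxygen to the carbon that bears the trifluoroacetyl group. C7-N1 drops to a single bond, and C3-C8 drops to a single bond. The product `O=C([C@@H]1CCN(c2ccccc2)O1)C(F)(F)F` holds a five-membered ring, with the phenyl group on its nitrogen and the trifluoroacetyl group on a ring carbon next to the oxygen. It carries no formal charges. The transition state in the calculation is endo and s-cis, with the trifluoroacetyl group as the reference group.

The height of the climb and the timing of C7-C3 and O5-C8 have to come from the calculation. One note on the numbers: unless something else is named, an energy here is an electronic energy at B3LYP-D3(BJ)/def2-SVP in the gas phase and a barrier is counted from the complex of the two partners. For the bonds, the bond orders are of Wiberg's kind, in the IAO basis.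

Put a ruler on C7-C3 and O5-C8: at 26% of the stretch of the path in which the bonds change, the electronic energy at B3LYP-D3(BJ)/def2-SVP in the gas phase is 4.9 kcal/mol above the complex of the two partners, with C7-C3 at 2.35 Å (bond order 0.22), O5-C8 at 2.52 Å (0.10).

Where does the transition state lie? The transition state comes at 39% of the stretch of the path in which the bonds change. And how far have the bond changes come there? Judged by how far the bond changes have come at the transition state, 31% on average (under 40% early, over 60% late), the transition state is early; the per cent of the stretch says where it lies on the way, which is another measure. How high is that saddle? The calculation gives a barrier that comes to 6.3 kcal/mol in electronic energy above the complex of the two partners at B3LYP-D3(BJ)/def2-SVP in the gas phase. Beside it stands a barrier that comes to 11.8 kcal/mol in electronic energy above the complex of the two partners at ωB97M-V/def2-TZVP//B3LYP-D3(BJ)/def2-SVP in the gas phase.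

Anyone drawing arrows for this step now wants to know about the two new bonds. Do C7-C3 and O5-C8 change together or one after the other? Along the path O5-C8 lags behind C7-C3. How far along the way does each of them make half of its change? C7-C3 has made half of its change by 42% of the stretch of the path in which the bonds change, and O5-C8 has made half of its change by 74% of that stretch. The path runs in one stage.

Now the ruler goes back on C7-C3 and O5-C8: at 97% of the stretch of the path in which the bonds change, the electronic energy at B3LYP-D3(BJ)/def2-SVP in the gas phase is 14.1 kcal/mol below the complex of the two partners, with C7-C3 at 1.56 Å (bond order 0.96), O5-C8 at 1.61 Å (0.80).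

From the point at 97% of that stretch the energy has 6.6 kcal/mol yet to fall to the minimum at the product end of the path. The step carries a reaction energy of -20.7 kcal/mol in electronic energy between the minima at the two ends of the path at B3LYP-D3(BJ)/def2-SVP in the gas phase.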